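`c1ccc([C:8]#[N+:9][S-:1])cc1.C1COC(C[C:7]#[CH:4])O1>>c1ccc(-[c:8]2[n:9][s:1][cH:4][c:7]2CC2OCCO2)cc1`

`c1ccc([C:8]#[N+:9][S-:1])cc1.COC(=O)CC[C:7]#[CH:4]>>COC(=O)CC[c:7]1[c:8](-c2ccccc2)[n:9][s:1][cH:4]1`

Read from left to right, both reactions drawn here are of one class: each is a 1,3-dipolar cycloaddition of a nitrile sulfide to an alkyne.

One change separates the two drawings: the group at the end of the alkyne's side chain, a 1,3-dioxolan-2-yl in the 1,3-dioxolan-2-yl member and a (methoxycarbonyl)methyl in the (methoxycarbonyl)methyl member. The dioxolane is a five-membered ring with two oxygens, both bonded to the carbon that carries the chain. The other group is a methylene bearing a methyl ester. Everything else is shared. The nitrile sulfide in both members has a phenyl on C8, C8 triple-bonded to N9, and N9 bonded to S1, with the positive charge drawn on N9 and the negative one on S1. The alkyne in both is terminal: C4 carries the hydrogen, C7 carries a methylene. That methylene holds the changed group, so the group stands on no reacting atom; it sits on the atom next to C7. Two bonds form, C8-C7 and S1-C4, and no bond breaks as drawn. C8-N9 and C7-C4, triple on the left, end as ring bonds on the right. Each product is an isothiazole, a five-membered ring with sulfur and nitrogen adjacent. Going round it: S1, N9, C8, C7, C4. The phenyl stays on C8, the hydrogen on C4, and the methylene with its group on C7.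

No structure is optimised anew in the solvent model: the geometries are the gas-phase ones; a barrier means, for both members, the height above the separated molecules; which barrier is the lower is said only for gaps over 1.0 kcal/mol; the barriers are given in electronic energy, all of them at B3LYP-D3(BJ)/def2-SVP.

The 1,3-dioxolan-2-yl member's barrier stands at 6.0 kcal/mol and the (methoxycarbonyl)methyl member's at 7.3 kcal/mol in the gas phase; the gap is 1.3 kcal/mol, and the lower barrier is the 1,3-dioxolan-2-yl member's.

In a conductor-like polarizable continuum model of toluene the barrier is 8.3 kcal/mol for the 1,3-dioxolan-2-yl member and 8.7 kcal/mol for the (methoxycarbonyl)methyl member: the two lie 0.4 kcal/mol apart, too close to call.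

With the change of medium the 1,3-dioxolan-2-yl member's barrier moves by +2.3 kcal/mol and the (methoxycarbonyl)methyl member's by +1.4 kcal/mol: the gap (the (methoxycarbonyl)methyl member's barrier less the 1,3-dioxolan-2-yl member's) goes from +1.3 kcal/mol to +0.4 kcal/mol and so moves by 0.9 kcal/mol.

Across 383 counted pairs of 291 reactions in this class, a gap moves by 0.1 kcal/mol in the median where a barrier moves by 1.2 kcal/mol (sizes alone), and by 0.3 kcal/mol or less in eight pairs of ten; taken over the 134 pairs whose gap is called in the gas phase: the same order in the conductor-like model of toluene in 121, the other order in none, too close to call in 13; this pair is among those counted.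

When a further pair of the class is taken up, take the gap in the gas phase as the estimate of the gap in the conductor-like model of toluene, usually to within 0.3 kcal/mol; a barrier by itself moves by 1.2 kcal/mol in the median, at least twice as far as a gap (0.1 kcal/mol); these numbers leave aside how near the continuum model comes to the truth.

This pair's gap moves by 0.9 kcal/mol, beyond the allowance of 0.3 kcal/mol; the pair's order, called in the gas phase, comes too close to call in the conductor-like model of toluene.

How often such an estimate holds was counted on some computed cases of the class; for further cases it may hold less often.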